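In `COC(=O)C[C:6](=[CH2:4])[CH-:9][N+:1]#[C:5]C>>COC(=O)C[C:6]1=[CH:9][N:1]=[C:5](C)[CH2:4]1`, C5 carries a methyl group and is joined by a triple bond to N1, which bears the formal positive charge. N1 is also bonded to C9, a carbon with one hydrogen and the formal negative charge. C9 is bonded to C6, and C6 holds the methylene end C4 by a double bond. The third substituent on C6 is a side chain: a methylene group and, behind it, the ester group.

As drawn, from left to right, this step is a 1,5-electrocyclisation of a C-vinyl nitrile ylide.

Which bonds have to change? One bond forms, C5-C4, and none breaks as drawn. C5-N1 is triple on the left and double on the right. C6-C4 drops to a single bond, and C9-C6 rises to a double bond. The formal charges are gone on the right, and the product holds a five-membered ring.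

That leaves several open questions. How long is the new bond at the saddle point, and how far has it come? What happens to the bonds along the chain? Does either end of the new bond change its charge on the way?

The charges are IAO charges and the bond orders are of Wiberg's kind, in the IAO basis, at B3LYP-D3(BJ)/def2-SVP. The optimised saddle point has C5-C4 measuring 2.44 Å at the transition state. The finished ring has C5-C4 measuring 1.51 Å at the product end of the path. In bond order, the saddle point shows C5-C4 with a bond order of 0.32 at the transition state. Put as progress, C5-C4 stands at 25% of its change in bond order. The saddle point is early.

And the chain itself? Here the saddle point has C5-N1 with a bond order of 1.94 at the transition state, C6-C4 with a bond order of 1.54 and C9-C6 with a bond order of 1.32. The link between N1 and C9, drawn single on both sides, comes with C9-N1 with a bond order of 1.38.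

How do the two ends of the new bond compare in charge? The calculation places a charge of -0.02 e on C5 at the reactant end of the path, beside a charge of -0.32 e on C4. It then places a charge of 0.06 e on C5 at the transition state, beside a charge of -0.35 e on C4.

Is there a stop between the two ends? The path runs in one stage.

How high is the climb, and where does the step end? Unless something else is named, an energy here is an electronic energy at ωB97M-V/def2-TZVP on geometries from B3LYP-D3(BJ)/def2-SVP in the gas phase, and a barrier is counted from the minimum at the reactant end of the path. Crossing the saddle point costs a barrier in electronic energy above the minimum at the reactant end of the path at ωB97M-V/def2-TZVP//B3LYP-D3(BJ)/def2-SVP in the gas phase that comes to 9.9 kcal/mol. The step ends with a reaction energy of -52.1 kcal/mol in electronic energy between the minima at the two ends of the path at ωB97M-V/def2-TZVP//B3LYP-D3(BJ)/def2-SVP in the gas phase.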